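In `C[Si](C)(C)C/[CH:8]=[CH:2]/[O:9][CH2:6][CH:1]=[CH2:5]` an oxygen atom, O9, links two three-carbon units. On one side stands an allyl group: the methylene C6 is bonded to O9, and C1 and C5 share a double bond that ends in a terminal methylene. On the other side stands an enol ether: C2 is bonded to O9 and doubly bonded to C8, and C8 carries a methylene group that bears the trimethylsilyl group. The silicon atom is thus one carbon away from a reacting atom and takes no part in the bond changes itself.

The product `C[Si](C)(C)C[C@@H:8]([CH2:5][CH:1]=[CH2:6])[CH:2]=[O:9]` tells which bonds must change. C8-C5 forms and O9-C6 breaks. C2-O9 rises to a double bond, giving the aldehyde, and C6-C1 rises to a double bond, giving a new terminal alkene. C8-C2 drops to a single bond, and C1-C5 drops to a single bond. C8 becomes a stereocentre that holds the aldehyde carbon, the new allyl group and the silylmethyl group. At the saddle point the reacting atoms C8, C2, O9, C6, C1 and C5 form a ring of six atoms, and the located structure has the boat shape.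

How high is the barrier of this step, and how does the answer depend on the level at which the energy is evaluated? A convention comes before any value: barriers are counted from the reactant at its lowest located minimum; unless something else is named they are given in electronic energy, in the gas phase, at B3LYP-D3(BJ)/def2-SVP. At the geometry's own level, the rearrangement has a reaction energy of -16.6 kcal/mol in electronic energy between the separate, relaxed molecules of the two sides at B3LYP-D3(BJ)/def2-SVP in the gas phase. For the climb to the saddle point, keeping the structures of the saddle point and of the minima on both sides as B3LYP-D3(BJ)/def2-SVP gave them, the barrier in electronic energy above the reactant at its lowest located minimum in the gas phase is 29.4 kcal/mol at B3LYP-D3(BJ)/def2-SVP, 28.0 kcal/mol at B3LYP-D3(BJ)/def2-TZVP and 37.4 kcal/mol at M06-2X/6-31G(d).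

What does the change of basis set amount to? Computed as a single point, in electronic energy in the gas phase, the change from B3LYP-D3(BJ)/def2-SVP to B3LYP-D3(BJ)/def2-TZVP//B3LYP-D3(BJ)/def2-SVP lowers the barrier, counted from the reactant at its lowest located minimum, by 1.3 kcal/mol. The product side then lies at a reaction energy of -15.3 kcal/mol in electronic energy between the separate, relaxed molecules of the two sides at B3LYP-D3(BJ)/def2-TZVP//B3LYP-D3(BJ)/def2-SVP in the gas phase. The remaining level yields a reaction energy of -16.3 kcal/mol in electronic energy between the separate, relaxed molecules of the two sides at M06-2X/6-31G(d)//B3LYP-D3(BJ)/def2-SVP in the gas phase. As for its saddle point, in electronic energy in the gas phase, the change from B3LYP-D3(BJ)/def2-SVP to M06-2X/6-31G(d)//B3LYP-D3(BJ)/def2-SVP raises the barrier, counted from the reactant at its lowest located minimum, by 8.0 kcal/mol.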